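The bonds to make and break can be read off the drawing, `C[CH2:9][OH:5].COCC[CH:1]=[O:4]>>C[CH:9]=[O:5].COCC[CH2:1][OH:4]`: H9-C1 and H5-O4 form, H9-C9 and O5-H5 break. The step drawn here, read from left to right, is an uncatalysed transfer of two hydrogens from an alcohol to a carbonyl group. Start with the alcohol on the left: H5 sits on O5, O5 sits on C9, and H9 sits on C9 as well. In the other reactant, C1 and O4 are the two ends of the carbonyl group, and a two-carbon chain on C1 ends in a methoxy group. That chain is drawn alike on both sides. So H9 passes from C9 to C1, and H5 passes from O5 to O4. C9-O5 rises to a double bond, and C1-O4 drops to a single bond. Read as a synthetic chemist reads it, this is a swap: the alcohol leaves as an aldehyde, and the aldehyde leaves as an alcohol.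

The saddle point and the minima on both sides were optimised at B3LYP-D3(BJ)/def2-SVP, and every other level here is a single point on those structures. How high is the saddle point, how much does the swap release overall, and what happens to those two figures when the level is changed? Unless something else is named, barriers are counted from the separated molecules and given in electronic energy, in the gas phase, at B3LYP-D3(BJ)/def2-SVP. The calculation arrives at a 21.7 kcal/mol barrier at B3LYP-D3(BJ)/def2-SVP in the gas phase, in electronic energy, above the separated molecules. For the balance between the two sides, it finds a -3.9 kcal/mol reaction energy at B3LYP-D3(BJ)/def2-SVP in the gas phase, in electronic energy, between the separate, relaxed molecules of the two sides.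

The same questions now go to each of the remaining calculations in turn. The opening single point gives a 28.6 kcal/mol barrier at M06-2X/def2-TZVP//B3LYP-D3(BJ)/def2-SVP in the gas phase, in electronic energy, above the separated molecules. For the two sides, the same level has a -2.5 kcal/mol reaction energy at M06-2X/def2-TZVP//B3LYP-D3(BJ)/def2-SVP in the gas phase, in electronic energy, between the separate, relaxed molecules of the two sides. With B3LYP-D3(BJ)/def2-SVP as the reference, M06-2X/def2-TZVP//B3LYP-D3(BJ)/def2-SVP gives a barrier, counted from the separated molecules, that is 6.9 kcal/mol higher, in electronic energy in the gas phase.

The remaining two use one functional with two basis sets, taking the basis set of the optimisation and then a different one. What barrier does the pairing with the basis set of the optimisation give? That single point returns a 19.5 kcal/mol barrier at PBE0-D3(BJ)/def2-SVP//B3LYP-D3(BJ)/def2-SVP in the gas phase, in electronic energy, above the separated molecules. Its figure for the two sides is a -3.8 kcal/mol reaction energy at PBE0-D3(BJ)/def2-SVP//B3LYP-D3(BJ)/def2-SVP in the gas phase, in electronic energy, between the separate, relaxed molecules of the two sides. With B3LYP-D3(BJ)/def2-SVP as the reference, PBE0-D3(BJ)/def2-SVP//B3LYP-D3(BJ)/def2-SVP gives a barrier, counted from the separated molecules, that is 2.2 kcal/mol lower, in electronic energy in the gas phase.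

The last question goes to the other basis set: what do barrier and balance look like there? This last single point comes to a 22.5 kcal/mol barrier at PBE0-D3(BJ)/def2-TZVP//B3LYP-D3(BJ)/def2-SVP in the gas phase, in electronic energy, above the separated molecules. Its balance between the two sides is a -2.6 kcal/mol reaction energy at PBE0-D3(BJ)/def2-TZVP//B3LYP-D3(BJ)/def2-SVP in the gas phase, in electronic energy, between the separate, relaxed molecules of the two sides. With B3LYP-D3(BJ)/def2-SVP as the reference, PBE0-D3(BJ)/def2-TZVP//B3LYP-D3(BJ)/def2-SVP moves the barrier, counted from the separated molecules, by no more than 0.8 kcal/mol, in electronic energy in the gas phase: the two values count as about the same.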